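`CC(=O)O[C@H]1C[C@@H:8]2[CH:5]=[N:9][C@@:6]1(C)[N:7]=[N:2]2`

A: On the reacting atoms as drawn, C6 carries a methyl group and is bonded to the ring carbon that bears the acetoxy group, while C8 carries a hydrogen and is bonded to a methylene group. C5 also carries a hydrogen, and N9, N7 and N2 carry ring bonds alone. The reaction is `CC(=O)O[C@H]1C[C@@H:8]2[CH:5]=[N:9][C@@:6]1(C)[N:7]=[N:2]2>>CC(=O)O[C@H]1C[CH:8]=[CH:5][N:9]=[C:6]1C.[N:2]#[N:7]`.

B: What skeleton does the reactant have?

A: A bicycle. C6 and C8 are the bridgeheads, and three bridges of two atoms each join them: N7 with N2, N9 with C5, and the acetoxy carbon with the methylene carbon. Any two of these bridges, with the bridgeheads, make a six-membered ring.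

B: Which bridge leaves?

A: The one made of the two nitrogens. C6-N7 and N2-C8 break, and N7-N2 rises to a triple bond, so the pair departs as dinitrogen, `N#N`.

B: And what stays behind?

A: One six-membered ring, `CC(=O)O[C@H]1C[CH:8]=[CH:5][N:9]=[C:6]1C`, built from the other two bridges and the former bridgeheads. C5-N9 drops to a single bond, while C6-N9 and C8-C5 each rise to a double bond. The product has its two double bonds at C6-N9 and C8-C5, with C5-N9 between them.

B: Do the substituents take part?

A: No bond to the acetoxy group or to the methyl group changes. The acetoxy carbon stays a stereocentre, whereas C6 and C8 are stereocentres no longer. Two bonds break, and no bond forms between atoms that were apart: one molecule goes in and two come out.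

B: How high is the climb to this saddle point?

A: Each number in a solvent rests on single points at the gas-phase geometries, in electronic energy at B3LYP-D3(BJ)/def2-SVP, and is set against the gas phase; the barrier is counted from the minimum at the reactant end of the path; up to 0.5 kcal/mol counts as about the same.

B: The calculation gives this step a barrier of 6.3 kcal/mol in the gas phase.

A: For acetonitrile, the conductor-like model raises the barrier by 1.9 kcal/mol; SMD raises it by 2.3 kcal/mol.

B: For toluene, the conductor-like model raises the barrier by 1.1 kcal/mol; SMD raises it by 1.1 kcal/mol.

A: Of the two solvents in the conductor-like model, acetonitrile gives the higher barrier, by 0.8 kcal/mol.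

B: The charges are IAO charges.

A: The labelled atoms are the bridgeheads C6 and C8, the bridge atoms C5 and N9, and the two nitrogens N7 and N2: C6-N7 and N2-C8 break, N7-N2 rises to a triple bond, C6-N9 and C8-C5 rise to double bonds, and C5-N9 drops to a single bond.

B: At the transition state the labelled atoms bear about as much charge, signs aside, as at the reactant end of the path. Of every 100 steps computed alike whose labelled atoms bear about as much charge, signs aside, at the transition state, acetonitrile in the conductor-like model lowers the barrier in 54, leaves it about the same in 33 and raises it in 13: this step is one of the 13 with the higher barrier; in SMD acetonitrile raises this step's barrier.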